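How do these two molecules join into one ring, and how high is the barrier on the way?

Let us take it patiently and begin with the drawing: `O=C[C:3](C=O)=[S+:1][O-:8].FC(F)(F)[C:9]#[CH:6]>>O=C[C:3]1(C=O)[S:1][O:8][C:9](C(F)(F)F)=[CH:6]1`.

Read the left side atom by atom. C3 carries two aldehyde groups and is double-bonded to S1. S1 bears a positive formal charge and holds O8, which bears a negative formal charge. So the chain C3, S1, O8 has three atoms, with a carbon at one end and an oxygen at the other. The second molecule is a terminal alkyne: C9 carries the trifluoromethyl group, and C6 carries a hydrogen.

Now read the right side. The formal charges are gone and a ring of five atoms has appeared. The two aldehyde groups stay on their carbon, and the trifluoromethyl group stays on its own.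

Compare the two sides and the changes can be named. C3-C6 forms, and O8-C9 forms. Each of these new bonds joins one end of the three-atom chain to one end of the alkyne. C3-S1 drops to a single bond. C6-C9 is triple on the left and double on the right.

As drawn, from left to right, this step is a 1,3-dipolar cycloaddition of a sulfine (a thiocarbonyl oxide) to an alkyne.

Turn now to what the calculation adds to the drawing. Two conventions apply from here on: unless something else is named, barriers are counted from the complex of the two partners and given in electronic energy, in the gas phase, at B3LYP-D3(BJ)/def2-SVP, and the bond orders are of Wiberg's kind, in the IAO basis.

Where does the transition state lie on the path? 39% of the stretch of the path in which the bonds change lies before the transition state. The atoms to watch are the two pairs that must join, C3 with C6 and O8 with C9. The point at 39% of the stretch of the path in which the bonds change has an electronic energy at B3LYP-D3(BJ)/def2-SVP in the gas phase of 17.2 kcal/mol above the complex of the two partners, with 2.30 Å for C3-C6 (bond order 0.29), 2.01 Å for O8-C9 (0.35).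

How high is the barrier? The calculation gives a barrier of 17.2 kcal/mol at B3LYP-D3(BJ)/def2-SVP in the gas phase, in electronic energy, above the complex of the two partners. Beside it stands a barrier of 24.2 kcal/mol at ωB97M-V/def2-TZVP//B3LYP-D3(BJ)/def2-SVP in the gas phase, in electronic energy, above the complex of the two partners.

How far have the two forming bonds come at the transition state? Early or late is judged here by the bond orders: on average the two forming bonds have come 30% of their way at the transition state (early under 40%, late over 60%), which makes it early; the place on the way, in per cent of the stretch, is a second measure.

Along the path the bonds change in one stage.

Now turn to the same two pairs, C3 with C6 and O8 with C9, at a second point. The point at 98% of the stretch of the path in which the bonds change has an electronic energy at B3LYP-D3(BJ)/def2-SVP in the gas phase of 36.1 kcal/mol below the complex of the two partners, with 1.60 Å for C3-C6 (bond order 0.94), 1.37 Å for O8-C9 (1.04). From the point at 98% of that stretch the energy has 18.6 kcal/mol yet to fall to the minimum at the product end of the path. The step has a -54.7 kcal/mol reaction energy at B3LYP-D3(BJ)/def2-SVP in the gas phase, in electronic energy, between the minima at the two ends of the path. The def2-SVP basis is too small for the bonds of oxidised sulfur. This step's reaction energy is better taken from ωB97M-V/def2-TZVP, which on the same geometries gives -48.9 kcal/mol.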